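The bonds at stake can be read from `COC(=O)[C:4]1=[C:9](c2cc(F)cc(F)c2)[C@H:7]2O[C@@H:3]1[CH:8]=[CH:6]2>>COC(=O)[C:4]#[C:9]c1cc(F)cc(F)c1.o1[cH:7][cH:6][cH:8][cH:3]1`: C7-C9 and C3-C4 break, and no new bond forms. C4-C9 rises to a triple bond, C7-C6 and C8-C3 each rise to a double bond, and C6-C8 drops to a single bond. In the reactant an oxygen atom bridges C3 and C7, C4 carries the methyl ester group and C9 carries the difluorophenyl ring. The six-membered carbon ring of C3, C4, C9, C7, C6 and C8 opens, and the five-membered ring of oxygen, C3, C8, C6 and C7 remains as the furan ring. As drawn, from left to right, this step is a retro-Diels-Alder loss of an alkyne from a 7-oxanorbornadiene to a furan.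

The saddle point and the minima on both sides were optimised at B3LYP-D3(BJ)/def2-SVP, and every other level in this discussion is a single point on those geometries. How high is this one saddle point at each level? What reaction energy does each level give for the two sides? And how far does each barrier lie from the one at the level of the optimisation, and on which side?

What follows is electronic energy at B3LYP-D3(BJ)/def2-SVP in the gas phase wherever nothing else is named, with each barrier counted from the reactant at its lowest located minimum. On that footing the calculation finds a barrier of 35.9 kcal/mol in electronic energy above the reactant at its lowest located minimum at B3LYP-D3(BJ)/def2-SVP in the gas phase. Keeping the basis set of the optimisation, a single point with another functional yields a barrier of 41.2 kcal/mol in electronic energy above the reactant at its lowest located minimum at PBE0-D3(BJ)/def2-SVP//B3LYP-D3(BJ)/def2-SVP in the gas phase. A different functional on a different basis set brings a barrier of 40.2 kcal/mol in electronic energy above the reactant at its lowest located minimum at M06-2X/6-31G(d)//B3LYP-D3(BJ)/def2-SVP in the gas phase. One functional on two basis sets gives a barrier of 41.4 kcal/mol in electronic energy above the reactant at its lowest located minimum at ωB97X-D/6-311+G(d,p)//B3LYP-D3(BJ)/def2-SVP in the gas phase and a barrier of 40.5 kcal/mol in electronic energy above the reactant at its lowest located minimum at ωB97X-D/def2-TZVP//B3LYP-D3(BJ)/def2-SVP in the gas phase. Another functional on the second of those basis sets yields a barrier of 41.4 kcal/mol in electronic energy above the reactant at its lowest located minimum at ωB97M-V/def2-TZVP//B3LYP-D3(BJ)/def2-SVP in the gas phase.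

Now the two sides of the step, the alkyne and furan apart against the reactant, with the levels in the order used above. The calculation gives a 19.2 kcal/mol reaction energy in electronic energy between the separate, relaxed molecules of the two sides at B3LYP-D3(BJ)/def2-SVP in the gas phase, beside a 27.8 kcal/mol reaction energy in electronic energy between the separate, relaxed molecules of the two sides at PBE0-D3(BJ)/def2-SVP//B3LYP-D3(BJ)/def2-SVP in the gas phase. Next stand a 21.4 kcal/mol reaction energy in electronic energy between the separate, relaxed molecules of the two sides at M06-2X/6-31G(d)//B3LYP-D3(BJ)/def2-SVP in the gas phase and a 20.1 kcal/mol reaction energy in electronic energy between the separate, relaxed molecules of the two sides at ωB97X-D/6-311+G(d,p)//B3LYP-D3(BJ)/def2-SVP in the gas phase. The series closes with a 17.5 kcal/mol reaction energy in electronic energy between the separate, relaxed molecules of the two sides at ωB97X-D/def2-TZVP//B3LYP-D3(BJ)/def2-SVP in the gas phase and a 20.1 kcal/mol reaction energy in electronic energy between the separate, relaxed molecules of the two sides at ωB97M-V/def2-TZVP//B3LYP-D3(BJ)/def2-SVP in the gas phase.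

The shifts of the barrier remain, level by level. For the single point that keeps the basis set, set against B3LYP-D3(BJ)/def2-SVP, PBE0-D3(BJ)/def2-SVP//B3LYP-D3(BJ)/def2-SVP raises the barrier, counted from the reactant at its lowest located minimum, by 5.3 kcal/mol, both in electronic energy in the gas phase. With functional and basis set both changed, set against B3LYP-D3(BJ)/def2-SVP, M06-2X/6-31G(d)//B3LYP-D3(BJ)/def2-SVP raises the barrier, counted from the reactant at its lowest located minimum, by 4.3 kcal/mol, both in electronic energy in the gas phase. For the pair that shares a functional, set against B3LYP-D3(BJ)/def2-SVP, ωB97X-D/6-311+G(d,p)//B3LYP-D3(BJ)/def2-SVP raises the barrier, counted from the reactant at its lowest located minimum, by 5.5 kcal/mol, both in electronic energy in the gas phase. On the second basis set of that pair, set against B3LYP-D3(BJ)/def2-SVP, ωB97X-D/def2-TZVP//B3LYP-D3(BJ)/def2-SVP raises the barrier, counted from the reactant at its lowest located minimum, by 4.6 kcal/mol, both in electronic energy in the gas phase. Finally, set against B3LYP-D3(BJ)/def2-SVP, ωB97M-V/def2-TZVP//B3LYP-D3(BJ)/def2-SVP raises the barrier, counted from the reactant at its lowest located minimum, by 5.5 kcal/mol, both in electronic energy in the gas phase.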